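`Cl[C:8][CH2:3]Cc1ccccc1`

Chlorine and a phenethyl chain are the two groups on C8 in the reaction `Cl[C:8][CH2:3]Cc1ccccc1>>Cl/[CH:8]=[CH:3]/Cc1ccccc1`, and C3, the carbon of that chain bonded to C8, carries H3, a second hydrogen and a benzyl group, which is a methylene carbon joined to a phenyl ring. The step drawn here, read from left to right, is a 1,2-shift of hydrogen in a singlet carbene. The left side is a chlorocarbene: C8 is the carbene carbon, drawn with two bonds and no hydrogen of its own, and C3 is its one carbon neighbour. The right side is an alkenyl chloride, with chlorine on one alkene carbon and the benzyl group on the other. The new bond on the product side is H3-C8, and the bond that is gone is H3-C3: H3 passes from C3 to C8. C3-C8, single in the reactant, rises to a double bond. In the product, C8 bears chlorine and the former H3, and C3 bears the benzyl group and its remaining hydrogen. The double bond is drawn with chlorine and the benzyl group trans to each other. By reaction energy is meant the difference between the reactant and the product, each at its lowest located minimum; all energies are electronic energies in the gas phase; only the level of the energy changes: the geometries are those of B3LYP-D3(BJ)/def2-SVP. The reaction energy of this step is -60.8 kcal/mol at B3LYP-D3(BJ)/def2-SVP, -58.5 kcal/mol at ωB97M-V/def2-TZVP; that is a shift of +2.3 kcal/mol. For this class (117 counted steps), shifts run from +2.6 kcal/mol to +5.4 kcal/mol in eight cases of ten, with a median of +3.7 kcal/mol; this step is among those counted and lies under that span. With a further step of this class in hand, add 3.7 kcal/mol to the value at B3LYP-D3(BJ)/def2-SVP, and the result estimates its reaction energy at ωB97M-V/def2-TZVP, with a margin of 1.7 kcal/mol (how far the span above reaches from its median); the margin tells how well the one level can stand in for the other in this class, not how accurate either is. Worked on this step, -60.8 kcal/mol plus 3.7 kcal/mol makes -57.1 kcal/mol, where ωB97M-V/def2-TZVP gives -58.5 kcal/mol, a gap of 1.4 kcal/mol, inside the margin; since the margin is the span's longer side, a step beyond the end nearer the median can still lie inside it.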